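Methyl member: `C/[CH:5]=[CH:1]/C.N#Cc1ccc([C:3](=[O:8])[O:7][OH:4])cc1>>C[C@@H:5]1[C@@H:1](C)[O:4]1.N#Cc1ccc([C:3]([OH:8])=[O:7])cc1`. Bromo member: `C/[CH:5]=[CH:1]/Br.N#Cc1ccc([C:3](=[O:8])[O:7][OH:4])cc1>>C[C@H:5]1[C@H:1](Br)[O:4]1.N#Cc1ccc([C:3]([OH:8])=[O:7])cc1`. Each of the two reactions drawn here, read from left to right, is an epoxidation of an alkene by a peracid (the Prilezhaev reaction).

One change between the two: the group on C1 is methyl in the methyl member and bromine in the bromo member. The rest of the two drawings is identical. C1 is an alkene carbon and takes up a new bond in the reaction, which puts the changed group directly on a reacting atom. C5, the other alkene carbon, carries a methyl group in both members. The alkene of the methyl member is a four-carbon chain with its double bond in the middle, trans as drawn; that of the bromo member is a propene with bromine on its end carbon, also trans.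

The partner in both is the peracid: a benzene ring with a cyano group on one carbon and the peroxy acid group on the opposite carbon. In that group, C3 is double-bonded to O8 and single-bonded to O7; O7 is joined to O4, and O4 holds H4.

Three bonds form and two break, alike in both members. C5-O4, C1-O4 and H4-O8 form; O4-O7 and O4-H4 break. C5-C1 drops to a single bond, C3-O8 drops to a single bond, and O7-C3 rises to a double bond.

The alkene becomes an epoxide, a three-membered ring of two carbons and one oxygen. In the methyl member each ring carbon bears a methyl group; in the bromo member C1 bears bromine and C5 bears methyl. The other product in both is the carboxylic acid with the cyano group still on its ring.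

The numbers compared are electronic energies at B3LYP-D3(BJ)/def2-SVP; gaps of 1.0 kcal/mol or less are left uncalled; both media are asked on one set of geometries, optimised in the gas phase; the two barriers have one kind of zero: the separated molecules. The barriers in the gas phase are 7.8 kcal/mol for the methyl member and 12.5 kcal/mol for the bromo member, a gap of 4.7 kcal/mol with the methyl member as the lower. In a conductor-like polarizable continuum model of acetonitrile the barrier is 6.1 kcal/mol for the methyl member and 11.0 kcal/mol for the bromo member: the methyl member has the lower one, by 4.9 kcal/mol. With the change of medium the methyl member's barrier moves by -1.7 kcal/mol and the bromo member's by -1.5 kcal/mol; the gap, the bromo member's barrier less the methyl member's, goes from +4.7 kcal/mol to +4.9 kcal/mol: a move of 0.2 kcal/mol. Over 539 counted pairs, made of 397 reactions of this class, the median size of a barrier's move is 1.7 kcal/mol, that of a gap's move 0.5 kcal/mol; 1.3 kcal/mol or less holds for eight of ten gaps; where the gap is called in the gas phase, in 380 pairs, the order holds in the conductor-like model of acetonitrile in 320, turns in 3 and is too close to call in 57; this pair is among those counted. If a further pair of this class is in question, the gap in the conductor-like model of acetonitrile is usually found within 1.3 kcal/mol of the gap in the gas phase; against a gap's 0.5 kcal/mol, a barrier's own median move is 1.7 kcal/mol: twice as much or more; how true the continuum model is lies outside these numbers. This pair's own move of the gap, 0.2 kcal/mol, lies within the 1.3 kcal/mol of eight in ten; the pair's order holds: the methyl member has the lower barrier in the gas phase and in the conductor-like model of acetonitrile.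

How often such an estimate holds was counted on some computed cases of the class; for further cases it may hold less often.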